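The drawing `CN(C)C(=O)c1ccc(-[n:5]2[n:1][n:4][c:6](C)[n:9]2)cc1>>CN(C)C(=O)c1ccc([N-:5][N+:9]#[C:6]C)cc1.[N:4]#[N:1]` places a benzene ring on N5 and a methyl group on C6 of a five-membered ring of four nitrogens and one carbon. The benzene ring carries a dimethylamide group para to N5, while N1, N4 and N9 bear no substituent. N9 stands between N5 and C6; N1 and N4 form the other path between them. Two bonds must break, C6-N4 and N5-N1, and the pair N1 and N4 leaves as a separate molecule with a triple bond. On the other side N5 keeps N9 as its neighbour and carries a formal negative charge, while N9 carries a formal positive charge and a triple bond to C6, which still holds the methyl group. The step drawn here, read from left to right, is a loss of dinitrogen from a 2,5-disubstituted tetrazole to a nitrile imine.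

The saddle point of this step and the minima on both sides were optimised at B3LYP-D3(BJ)/def2-SVP, and each other level is a single point on those geometries. How high is the barrier at each level, how large is the reaction energy, and how far do the numbers differ from level to level? The level is B3LYP-D3(BJ)/def2-SVP in the gas phase and the energies are given in electronic energy, unless something else is named; a barrier is counted from the reactant at its lowest located minimum. The step faces a barrier of 38.5 kcal/mol in electronic energy above the reactant at its lowest located minimum at B3LYP-D3(BJ)/def2-SVP in the gas phase. One single point gives a barrier of 38.4 kcal/mol in electronic energy above the reactant at its lowest located minimum at B3LYP/def2-SVP//B3LYP-D3(BJ)/def2-SVP in the gas phase. The remaining single point gives a barrier of 46.1 kcal/mol in electronic energy above the reactant at its lowest located minimum at ωB97M-V/def2-TZVP//B3LYP-D3(BJ)/def2-SVP in the gas phase.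

Now the reaction energies, in the same order of levels. The geometry's own level yields a reaction energy of 20.7 kcal/mol in electronic energy between the separate, relaxed molecules of the two sides at B3LYP-D3(BJ)/def2-SVP in the gas phase. One single point yields a reaction energy of 16.9 kcal/mol in electronic energy between the separate, relaxed molecules of the two sides at B3LYP/def2-SVP//B3LYP-D3(BJ)/def2-SVP in the gas phase. The remaining single point yields a reaction energy of 21.6 kcal/mol in electronic energy between the separate, relaxed molecules of the two sides at ωB97M-V/def2-TZVP//B3LYP-D3(BJ)/def2-SVP in the gas phase.

Last come the shifts of the barrier against the geometry's own level. At B3LYP-D3(BJ)/def2-SVP, in electronic energy, the D3(BJ) dispersion term moves the barrier, counted from the reactant at its lowest located minimum, by 0.1 kcal/mol, which counts as about the same. Going from B3LYP-D3(BJ)/def2-SVP to ωB97M-V/def2-TZVP//B3LYP-D3(BJ)/def2-SVP, in electronic energy in the gas phase, raises the barrier, counted from the reactant at its lowest located minimum, by 7.7 kcal/mol.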